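`C/[N+:5]([CH2-:1])=[CH:6]\C#N.C[C:7]#[CH:8]`

Two bonds have to be made: C6-C7 forms and C1-C8 forms. They join the two carbon ends of `C/[N+:5]([CH2-:1])=[CH:6]\C#N` to the two triple-bonded carbons of `C[C:7]#[CH:8]`. In the first molecule C1 is the methylene end that carries the formal negative charge, N5 is the positively charged nitrogen with its methyl group, and C6 is the carbon that bears the cyano group. In the second molecule C7 carries the methyl group and C8 carries the hydrogen. C1, N5 and C6 stand in a row, and C7 and C8 are already joined, so the two new bonds close a five-membered ring, drawn as `C[N:5]1[CH2:1][CH:8]=[C:7](C)[C@@H:6]1C#N`. In that product the cyano-bearing carbon has the methyl-bearing carbon as its neighbour, the triple bond of the alkyne is drawn as a double bond inside the ring, the N5-C6 double bond has become a single bond, and both formal charges are gone. No bond is broken outright.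

The saddle point of this step and the minima on both sides of it were optimised at B3LYP-D3(BJ)/def2-SVP in the gas phase; every other level named below is a single point on those structures. How high is the barrier at the level of the optimisation? What do the other levels give for the same step? By how much does each of them differ from the level of the optimisation?

As a convention, energies are given in electronic energy at B3LYP-D3(BJ)/def2-SVP in the gas phase, unless something else is named, and a barrier is counted from the separated molecules. For the step as optimised, the calculation finds a barrier in electronic energy above the separated molecules at B3LYP-D3(BJ)/def2-SVP in the gas phase that comes to 0.6 kcal/mol. With the dispersion term left out, the result is a barrier in electronic energy above the separated molecules at B3LYP/def2-SVP//B3LYP-D3(BJ)/def2-SVP in the gas phase that comes to 7.7 kcal/mol. Next in the series stands a barrier in electronic energy above the separated molecules at M06-2X/def2-TZVP//B3LYP-D3(BJ)/def2-SVP in the gas phase that comes to 3.7 kcal/mol. Two further single points share a name and differ in basis set. One of them yields a barrier in electronic energy above the separated molecules at ωB97X-D/def2-SVP//B3LYP-D3(BJ)/def2-SVP in the gas phase that comes to 2.4 kcal/mol. The other yields a barrier in electronic energy above the separated molecules at ωB97X-D/def2-TZVP//B3LYP-D3(BJ)/def2-SVP in the gas phase that comes to 4.8 kcal/mol.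

The differences are taken in the same order of levels. As for the dispersion term, at B3LYP-D3(BJ)/def2-SVP, in electronic energy, the D3(BJ) dispersion term lowers the barrier, counted from the separated molecules, by 7.0 kcal/mol. Set against B3LYP-D3(BJ)/def2-SVP, M06-2X/def2-TZVP//B3LYP-D3(BJ)/def2-SVP raises the barrier, counted from the separated molecules, by 3.0 kcal/mol, both in electronic energy in the gas phase. Set against B3LYP-D3(BJ)/def2-SVP, ωB97X-D/def2-SVP//B3LYP-D3(BJ)/def2-SVP raises the barrier, counted from the separated molecules, by 1.8 kcal/mol, both in electronic energy in the gas phase. Set against B3LYP-D3(BJ)/def2-SVP, ωB97X-D/def2-TZVP//B3LYP-D3(BJ)/def2-SVP raises the barrier, counted from the separated molecules, by 4.1 kcal/mol, both in electronic energy in the gas phase.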